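We begin with what the forecaster could see: the drawn structures and the list of bonds that change, with no energy, length or charge from the calculation. On the board stands `COc1ccc([C:1]2=[CH:4][CH2:3][C:8](=O)[O:7][CH2:6]2)cc1>>COc1ccc([C:1]([CH:4]=[CH2:3])=[CH2:6])cc1.O=[C:8]=[O:7]`. The reactant is a six-membered lactone ring with a para-methoxyphenyl group on one of its alkene carbons. Let us walk round the ring from that carbon. C1 is double-bonded to C4, C4 is joined to C3, C3 to the carbonyl carbon C8, C8 to the ring oxygen O7, O7 to C6, and C6 back to C1. Two bonds break, C3-C8 and C6-O7. C3-C4 rises to a double bond, C1-C6 rises to a double bond, C4-C1 drops to a single bond, and O7-C8 rises to a double bond. The aryl group stays on C1, now part of the diene `C=CC(=C)c1ccc(OC)cc1`, and C8 leaves with its two oxygens as `O=C=O`.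

As drawn, from left to right, this step is a retro-hetero-Diels-Alder loss of carbon dioxide from a 3,6-dihydro-2-pyranone to a diene.

What can we say about the climb from the drawing alone? The forecaster reasoned that lactone rings of this kind would need strong heating to break. It expected the aryl conjugation to bring the barrier down somewhat. The forecaster judged the step to be uphill in electronic energy. It expected both breaking bonds to be stretched at the saddle point, with C3-C8 somewhat longer than C6-O7. The forecaster concluded that the saddle point would resemble the products and be late.

Now we turn to the calculation, and we take the energies up front. Before we write down any energy, we fix the convention: barriers are counted from the minimum at the reactant end of the path; unless something else is named they are given in electronic energy, in the gas phase, at ωB97M-V/def2-TZVP//B3LYP-D3(BJ)/def2-SVP. Does the surrounding medium move the climb at all? Going from the gas phase to a conductor-like polarizable continuum model of acetonitrile at B3LYP-D3(BJ)/def2-SVP, in electronic energy, lowers the barrier, counted from the reactant at its lowest located minimum, by 1.6 kcal/mol. For the second medium, going from the gas phase to a conductor-like polarizable continuum model of toluene at B3LYP-D3(BJ)/def2-SVP, in electronic energy, moves the barrier, counted from the reactant at its lowest located minimum, by 0.8 kcal/mol, which counts as about the same. Going from the gas phase to the SMD (solvation model based on density) continuum model of toluene at B3LYP-D3(BJ)/def2-SVP, in electronic energy, moves the barrier, counted from the reactant at its lowest located minimum, by 0.3 kcal/mol, which counts as about the same.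

Back to the bare molecule, and to the height of the climb itself. With the saddle point and the minima on both sides kept as optimised at B3LYP-D3(BJ)/def2-SVP, the barrier in electronic energy above the minimum at the reactant end of the path in the gas phase comes to 41.5 kcal/mol at B3LYP-D3(BJ)/def2-SVP, 47.0 kcal/mol at M06-2X/6-311+G(d,p), 49.7 kcal/mol at M06-2X/6-31G(d), 47.9 kcal/mol at M06-2X/def2-TZVP and 46.5 kcal/mol at ωB97M-V/def2-TZVP. The blind forecast of 39.0 kcal/mol for the barrier in electronic energy above the minimum at the reactant end of the path at ωB97M-V/def2-TZVP//B3LYP-D3(BJ)/def2-SVP in the gas phase came out 7.5 kcal/mol too low. One companion number belongs beside it on the board: the step carries a 0.7 kcal/mol reaction energy in electronic energy between the minima at the two ends of the path at ωB97M-V/def2-TZVP//B3LYP-D3(BJ)/def2-SVP in the gas phase.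

Let us leave the energies and look at the geometry, one breaking bond at a time. Along the carbon-carbon side of the ring, the optimised structures take us from a C3-C8 distance of 1.52 Å at the reactant end of the path to a C3-C8 distance of 1.79 Å at the transition state. The forecast of 2.25 Å for C3-C8 came out 0.46 Å too long. We move across the ring to the ester oxygen, where the calculation has a C6-O7 distance of 1.43 Å at the reactant end of the path and then a C6-O7 distance of 2.17 Å at the transition state. The forecast of 2.05 Å for C6-O7 came out 0.12 Å too short, which counts as a hit.

Distances tell us where the atoms stand, and we also want to know how much bonding remains, so we need one more convention. The charges are IAO charges and the bond orders are of Wiberg's kind, in the IAO basis, at B3LYP-D3(BJ)/def2-SVP. We start with the two bonds that break. The bond order of C6-O7 at the transition state, 0.29, is smaller than that of C3-C8, 0.59. Around the rest of the ring, the saddle point has C3-C4 with a bond order of 1.32 at the transition state, C1-C6 with a bond order of 1.45 and O7-C8 with a bond order of 1.52. The remaining ring bond appears as C4-C1 with a bond order of 1.37.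

Next we write the charges atom by atom, the reactant end beside the saddle point. The ring carbon that gives up the oxygen has a charge of -0.05 e on C6 at the reactant end of the path and a charge of -0.10 e on C6 at the transition state. The departing oxygen shows a charge of -0.33 e on O7 at the reactant end of the path and a charge of -0.43 e on O7 at the transition state. The carbonyl carbon shows a charge of 0.52 e on C8 at the reactant end of the path and a charge of 0.54 e on C8 at the transition state.

How far has each breaking bond come? C3-C8 has made 39% of its change in bond order, and C6-O7 has made 69% of its change in bond order. On average the two breaking bonds stand at 54% of their change in bond order. The saddle point has a synchronicity of 0.72 at the transition state. Across the whole step, the path runs in one stage. On the timing of the two bonds, along the path C6-O7 changes before C3-C8. The blind forecast that the transition state would be late does not hold: the saddle point is central.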